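Start with the drawing. In `CC(=O)N(C)[C:7]([CH2:4][CH2:2][CH:3]=[CH2:9])=[CH2:1]` the one substituent on the reacting carbons is an amide nitrogen, itself carrying a methyl and an acetyl group, and it stands on C7. C7 also has the double bond to C1 and the single bond to C4. C4 is joined to C2, C2 to C3, and C3 is doubly bound to C9. The other five chain carbons, C1, C4, C2, C3 and C9, carry only hydrogens. That is a six-carbon array with an alkene at each end, the layout of a Cope rearrangement: `CC(=O)N(C)[C:7]([CH2:4][CH2:2][CH:3]=[CH2:9])=[CH2:1]>>CC(=O)N(C)[C:7](=[CH2:4])[CH2:1][CH2:9][CH:3]=[CH2:2]`. C9-C1 forms and C2-C4 breaks. C3-C2 and C4-C7 each rise to a double bond, while C9-C3 and C7-C1 each drop to a single bond. The product, `C=CCCC(=C)N(C)C(C)=O`, is drawn as the same compound as the reactant, with the amide nitrogen still on C7.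

Both paths make and break the very same bonds, so the fork lies in the shape alone. The six reacting atoms form a ring at the transition state, and that ring is a boat on one path and a chair on the other.

The forecaster pictured the two shapes from the structures alone. The forecaster reasoned that the chair would keep C7 and C3 staggered away from one another, free of eclipsing hydrogens. The forecaster expected that the boat would set C7 and C3 over one another, with an antibonding contact between them and eclipsed hydrogens. It reasoned that nothing here would force a boat, with no ring to tie the alkene ends. The forecaster thought that the nitrogen group on C7 would act on both shapes alike and would do little to separate them. It guessed that the amide might add a little to the boat's disadvantage. The forecaster expected that the chair path would lie clearly below the boat path, by the usual margin for an unconstrained hexadiene.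

Unless something else is named, an energy here is an electronic energy at ωB97M-V/def2-TZVP on geometries from B3LYP-D3(BJ)/def2-SVP in the gas phase, and a barrier is counted from the reactant at its lowest located minimum. The blind forecast that the chair path would have the lower barrier holds: the barrier in electronic energy above the reactant at its lowest located minimum at ωB97M-V/def2-TZVP//B3LYP-D3(BJ)/def2-SVP in the gas phase on the chair path, 39.9 kcal/mol, is lower than that on the boat path, 46.0 kcal/mol. On the size of the separation, the blind forecast of 6.0 kcal/mol for the gap by which the chair path would lie below the other, both barriers taken in electronic energy above the reactant at its lowest located minimum at ωB97M-V/def2-TZVP//B3LYP-D3(BJ)/def2-SVP in the gas phase, came out 0.1 kcal/mol too small, which counts as a hit. For the overall change, the reaction energy in electronic energy between the separate, relaxed molecules of the two sides at ωB97M-V/def2-TZVP//B3LYP-D3(BJ)/def2-SVP in the gas phase on the boat path, 0.0 kcal/mol, and that on the chair path, 0.0 kcal/mol, are about the same.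

Now to the saddle points themselves, beginning with the boat. The optimised boat structure has 2.15 Å for C9-C1 and 2.17 Å for C2-C4 at the boat transition state. The bond orders are of Wiberg's kind, in the IAO basis, at B3LYP-D3(BJ)/def2-SVP, and with them on average the two forming and breaking bonds stand at 51% of their change in bond order at the boat transition state.

The chair structure comes next, with 2.07 Å for C9-C1 and 2.07 Å for C2-C4 at the chair transition state. In bond orders, on average the two forming and breaking bonds stand at 50% of their change in bond order. At the chair transition state, C2-C4 and C9-C1 are about equally far along. The transition state is central in both paths.

With both saddle points in hand, the two paths can be set against each other. The barrier in electronic energy above the reactant at its lowest located minimum at ωB97M-V/def2-TZVP//B3LYP-D3(BJ)/def2-SVP in the gas phase of the chair path lies 6.1 kcal/mol below that of the boat path. The chair path is favoured over the boat path, of the paths computed. A second pair of barriers stands beside these: the barrier in electronic energy above the reactant at its lowest located minimum at B3LYP-D3(BJ)/def2-SVP in the gas phase on the chair path, 33.5 kcal/mol, is lower than that on the boat path, 39.6 kcal/mol.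

What sets the two saddle points apart in the ring itself? Take the forming bond: C9-C1 at the chair transition state, 2.07 Å, is shorter than that bond at the boat transition state, 2.15 Å. On the breaking side, C2-C4 at the chair transition state, 2.07 Å, is shorter than that bond at the boat transition state, 2.17 Å. The two structures also differ in balance between the two bonds, and the synchronicity at the chair transition state, 1.00, is larger than that at the boat transition state, 0.89.

Does the length of the breaking bond at the transition state go along with the barrier in this pair?

In this pair the lower barrier in electronic energy above the reactant at its lowest located minimum at ωB97M-V/def2-TZVP//B3LYP-D3(BJ)/def2-SVP in the gas phase goes with the shorter C2-C4 distance at the transition state.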